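The one bond to be made in `COc1ccccc1[C:7]([C:2](C)=[CH2:1])=[N+:3]=[N-:4]>>COc1ccccc1[C:7]1=[C:2](C)[CH2:1][N:4]=[N:3]1` is C1-N4, and no bond is drawn as breaking. The step drawn here, read from left to right, is a 1,5-electrocyclisation of a vinyldiazo compound to a 3H-pyrazole. In the reactant `[CH2:1]=[C:2](C)[C:7](=[N+:3]=[N-:4])c1ccccc1OC`, C7 carries the diazo group, with N3 bound to C7 and N4 as the terminal nitrogen; N3 bears the formal plus charge and N4 the formal minus charge. C7 also bears a benzene ring with a methoxy group ortho to the point of attachment, and it is joined to C2. C2 carries a methyl group and is double-bonded to C1, a methylene end with two hydrogens. C1 and N4 are the two ends of the chain C1, C2, C7, N3, N4. C1-N4 closes that chain, C1-C2 and C7-N3 drop to single bonds, and C2-C7 rises to a double bond. The product `COc1ccccc1[C:7]1=[C:2](C)[CH2:1][N:4]=[N:3]1` is neutral and has a new five-membered ring, in which C1 is a ring methylene bonded to C2 and N4, and C7 bears the methoxyphenyl group and N3. On geometries from B3LYP-D3(BJ)/def2-SVP throughout: electronic energies in the gas phase, with barriers from the reactant at its lowest located minimum. Between B3LYP/def2-SVP and B3LYP-D3(BJ)/def2-SVP this step's barrier moves by -0.1 kcal/mol: from 24.3 kcal/mol to 24.2 kcal/mol. Among the 65 steps of its class computed alike the median move is -0.3 kcal/mol; between -0.7 kcal/mol and -0.1 kcal/mol lie eight of ten: this step lies at the upper edge of that span. In the median the class hardly moves, by -0.3 kcal/mol: what matters is the allowance; for a next step computed alike expect the barrier at B3LYP-D3(BJ)/def2-SVP within 0.4 kcal/mol of its barrier at B3LYP/def2-SVP plus the class's median: it held in eight of ten or more of these steps. Left as it stands, this step's 24.3 kcal/mol at B3LYP/def2-SVP lies 0.1 kcal/mol from its barrier at B3LYP-D3(BJ)/def2-SVP; the sum with the median, 24.0 kcal/mol, is 0.2 kcal/mol off, within the allowance; on this step the median added makes the miss larger, not smaller. This step does not belong to the 65 steps counted.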